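For the step `[CH:5]#[N+:7][S-:8].c1cncc([C:2]2=[CH:4]CCC2)c1>>c1cncc([C@@:2]23CCC[C@@H:4]2[CH:5]=[N:7][S:8]3)c1`, how high is the barrier, how long are the forming bonds at the transition state, and where on the path does that transition state lie?

The forecaster pictured a linear dipole adding with its sulfur and methine ends across the double bond of the aryl cyclopentene. As drawn, from left to right, this step is a 1,3-dipolar cycloaddition of a nitrile sulfide to an alkene. Partner A is `[CH:5]#[N+:7][S-:8]`, which bears C5, N7 and S8, and partner B is `[CH:4]1=[C:2](c2cccnc2)CCC1`, which bears C2 and C4.

The structures as drawn show the following. In partner A, C5 bears one hydrogen and is triply bonded to N7, which carries the formal positive charge and is joined to S8, which carries the formal negative charge. In partner B, C4 bears one hydrogen, and C2 bears the pyridyl group and a ring carbon. C5-C4 and S8-C2 are the new bonds, C5-N7 drops to a double bond, and C4-C2 drops to a single bond. The product as drawn holds two five-membered rings that share one bond.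

The forecaster judged C5 to be small and C4 to be open. It expected C5 to close in on C4 readily at the transition state. It expected a long S8-C2 contact at that point, because a third-row sulfur should end in a long bond and the aryl-bearing C2 should delay close approach. The forecaster reasoned that the barrier would combine an electronic cost with an entropic penalty for bringing two molecules together. It thought that a reactive dipole and an alkene conjugated with the pyridyl group should keep the electronic cost in check. It expected the aryl group and the ring at C2 to add somewhat to that cost. The forecaster concluded that the transition state should lie early, because the step should be strongly exergonic with two sigma bonds and a ring to form.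

Now the calculation. Energies are given in free energy (harmonic, 1 M) at ωB97M-V/def2-TZVP//B3LYP-D3(BJ)/def2-SVP in the gas phase, unless something else is named, and a barrier is counted from the separated molecules. The step crosses a saddle point with a single imaginary frequency of 351i cm-1. One figure for the climb is a barrier of 2.1 kcal/mol in electronic energy above the separated molecules at B3LYP-D3(BJ)/def2-SVP in the gas phase. The figure that answers the question is a barrier of 19.1 kcal/mol in free energy (harmonic, 1 M) above the separated molecules at ωB97M-V/def2-TZVP//B3LYP-D3(BJ)/def2-SVP in the gas phase. The blind forecast of 21.0 kcal/mol for the barrier in free energy (harmonic, 1 M) above the separated molecules at ωB97M-V/def2-TZVP//B3LYP-D3(BJ)/def2-SVP in the gas phase lies 1.9 kcal/mol over the calculated value and counts as a hit. Across the whole step the calculation has a -36.0 kcal/mol reaction energy in free energy (harmonic, 1 M) between the separate, relaxed molecules of the two sides at ωB97M-V/def2-TZVP//B3LYP-D3(BJ)/def2-SVP in the gas phase.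

Each partner must deform to reach the saddle point. The electronic distortion energy of partner A at B3LYP-D3(BJ)/def2-SVP in the gas phase, 11.4 kcal/mol, is larger than that of partner B, 4.7 kcal/mol. Next comes an electronic interaction energy of -13.9 kcal/mol between the two distorted partners at the transition state at B3LYP-D3(BJ)/def2-SVP in the gas phase.

The geometry comes next. The optimised structure has C5-C4 measuring 2.17 Å at the transition state. The forecast of 2.20 Å for C5-C4 is 0.03 Å longer than the calculated value and counts as a hit. On the sulfur side stands S8-C2 measuring 3.06 Å. The forecast of 2.65 Å for S8-C2 is 0.41 Å shorter than the calculated value. For comparison, the path ends with C5-C4 measuring 1.51 Å at the product end of the path and S8-C2 measuring 1.90 Å.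

The last question is the place of the saddle point on the path. By bond order is meant the Wiberg bond order in the IAO basis, by charge the IAO charge, at B3LYP-D3(BJ)/def2-SVP. The saddle point carries a C5-C4 bond order of 0.30 at the transition state and an S8-C2 bond order of 0.16. The two old multiple bonds show a C5-N7 bond order of 2.22 and a C4-C2 bond order of 1.53. Each forming bond also has a share in the motion across the saddle point. C5-C4 makes up 89% of the stretching of the two forming bonds in the imaginary mode, and S8-C2 makes up 11% of the stretching of the two forming bonds in the imaginary mode. On charge, partner A has taken up 0.04 e of charge at the transition state, and partner B has given up 0.04 e of charge at the transition state. C5-C4 has made 31% of its change in bond order at the transition state, and S8-C2 has made 18% of its change in bond order. The two forming bonds have made 24% of their change in bond order on average. The blind forecast that the transition state would be early holds: this is an early transition state.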